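What does the step `COC(=O)c1ccc(-c2ccc(-[c:3]3[n:4][s:8][c:6](=O)[o:2]3)o2)cc1>>COC(=O)c1ccc(-c2ccc([C:3]#[N+:4][S-:8])o2)cc1.O=[C:6]=[O:2]` do to its labelled atoms, and which molecules stand on its two sides?

C3 carries a furan ring, bonded through a furan carbon next to the furan oxygen. The furan's other carbon next to that oxygen bears a benzene ring, and a methyl ester group sits at the opposite position of the benzene ring. C6 carries a carbonyl oxygen outside the ring that holds it, and S8 is bonded to N4 and C6.

As drawn, from left to right, this step is a loss of carbon dioxide from a 1,3,4-oxathiazol-2-one to a nitrile sulfide.

The reactant's heterocycle is a five-membered ring of two carbons, one nitrogen, one sulfur and one oxygen. Its atoms run C3, N4, S8, C6, O2 and back to C3, with C3-N4 drawn as a double bond in the ring. Two bonds of this ring break: C3-O2 and S8-C6. The ring is thereby cut into two pieces, and no new bond joins two atoms that were apart in the reactant. One piece is the nitrile sulfide, an open chain running from C3 through N4 to S8, with the furan on C3. In it, C3-N4 is drawn as a triple bond, N4 has a formal positive charge and S8 a formal negative charge. The other piece is carbon dioxide, in which C6 stands between O2 and the former carbonyl oxygen. C6-O2 rises to a double bond.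

Electronic energies in the gas phase are used throughout; the two levels differ in how the energy is computed, not in the structures: the geometries are those of B3LYP-D3(BJ)/def2-SVP; a reaction energy is the difference between the separate, relaxed molecules of the two sides. The reaction energy of this step is 13.2 kcal/mol at B3LYP-D3(BJ)/def2-SVP, 11.0 kcal/mol at B3LYP-D3(BJ)/def2-TZVP: the reaction energy shifts by -2.2 kcal/mol. Over 261 counted steps of this class, shifts run from -3.2 kcal/mol to -2.2 kcal/mol in eight cases of ten, with a median of -2.9 kcal/mol; among those counted, this step lies at the upper end of that span. For a further step in this class, take 2.9 kcal/mol off its reaction energy at B3LYP-D3(BJ)/def2-SVP to estimate the one at B3LYP-D3(BJ)/def2-TZVP, allowing 0.7 kcal/mol, as far as that span reaches from the median; what the margin covers is the shift's spread among the counted steps, not the error of either level. On this step: 13.2 kcal/mol less 2.9 kcal/mol gives 10.3 kcal/mol; the calculation at B3LYP-D3(BJ)/def2-TZVP has 11.0 kcal/mol, 0.7 kcal/mol away, inside the margin. B3LYP-D3(BJ)/def2-TZVP puts this step's reaction energy too low: on the same geometries ωB97M-V/def2-TZVP gives +22.1 kcal/mol.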